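`c1ccc([NH2+:1][BH3-:5])cc1.C[C:3](C(F)(F)F)=[O:6]>>c1ccc([NH:1][BH2:5])cc1.C[C@H:3](C(F)(F)F)[OH:6]`

`COC[NH2+:1][BH3-:5].C[C:3](C(F)(F)F)=[O:6]>>COC[NH:1][BH2:5].C[C@@H:3](C(F)(F)F)[OH:6]`

One class holds both reactions shown: taken from left to right as drawn, either one is a transfer of two hydrogens from an amine borane to a carbonyl group.

One group separates the two reactions: N1 bears a phenyl ring in the phenyl member and a methoxymethyl group in the methoxymethyl member. The left-hand side of each member holds two molecules. One is the amine borane, with a formal positive charge on N1 and a formal negative charge on B5; N1 carries two hydrogens, H1 among them, and B5 carries three, H5 among them. The other is the ketone, whose carbonyl carbon C3 bears a methyl group and a trifluoromethyl group and is double-bonded to O6. The right-hand side also holds two molecules: an aminoborane, uncharged as drawn, with one hydrogen on N1 and two on B5, and an alcohol. Two bonds are new on the right-hand side, H1-O6 and H5-C3, and two of the left-hand side are gone, H1-N1 and B5-H5. C3-O6 drops to a single bond. The changed group stands directly on N1, an atom whose bonds change, on both sides of the reaction. The phenyl ring is attached there through a ring carbon; the methoxymethyl group is attached through its methylene carbon, with the ether oxygen and its methyl group further off. On the left-hand side the group belongs to the amine borane, on the right-hand side to the aminoborane, and so it stands in a separate molecule from C3 and O6 on each side.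

Only the level changes; the reaction energies stay electronic and in the gas phase; structures are not part of the comparison: reactants and products are those optimised at B3LYP-D3(BJ)/def2-SVP for both levels; a difference of 1.0 kcal/mol or less is too close to call; above that, the lower reaction energy is the more negative or less positive one; for both members the reaction energy is taken between the separate, relaxed molecules of the two sides, right-hand side less left-hand side.

At B3LYP-D3(BJ)/def2-SVP, -31.2 kcal/mol is computed as the reaction energy of the phenyl member, -27.1 kcal/mol as that of the methoxymethyl member: the phenyl member is lower in reaction energy by 4.1 kcal/mol.

For the reaction energy at ωB97M-V/def2-TZVP the calculation returns -31.1 kcal/mol for the phenyl member and -28.2 kcal/mol for the methoxymethyl member: the phenyl member is lower in reaction energy by 2.9 kcal/mol.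

The difference, the methoxymethyl member's reaction energy less the phenyl member's, is what a formal exchange would cost or give: the methoxymethyl member's reaction forwards together with the phenyl member's backwards.

The step from B3LYP-D3(BJ)/def2-SVP to ωB97M-V/def2-TZVP changes the reaction energy of the phenyl member by +0.1 kcal/mol and that of the methoxymethyl member by -1.1 kcal/mol; the difference reads +4.1 kcal/mol at B3LYP-D3(BJ)/def2-SVP and +2.9 kcal/mol at ωB97M-V/def2-TZVP and so changes by 1.2 kcal/mol.

Within the class (271 counted pairs from 249 reactions), the median sizes are 1.7 kcal/mol for the shift of a reaction energy and 0.5 kcal/mol for the change of a difference; in eight pairs out of ten the change stays at 1.3 kcal/mol or less; for the 198 pairs that can be ranked at B3LYP-D3(BJ)/def2-SVP, the ranking at ωB97M-V/def2-TZVP is the same in 183, reversed in none and too close to call in 15; this pair is part of that count.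

On a further pair from this class, take the difference at ωB97M-V/def2-TZVP to be its value at B3LYP-D3(BJ)/def2-SVP: within 1.3 kcal/mol of that value eight times out of ten; the ranking is kept in 183 of 198 ranked pairs; for a single reaction energy the median shift is 1.7 kcal/mol, two times the difference's 0.5 kcal/mol or more; agreement between the two settings is counted; the accuracy of either level is a separate matter.

In this pair the difference changes by 1.2 kcal/mol, within the rule's 1.3 kcal/mol; the phenyl member stays the lower member, at B3LYP-D3(BJ)/def2-SVP and at ωB97M-V/def2-TZVP.

How often such an estimate holds was counted on some computed cases of the class; for further cases it may hold less often.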